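How many stages does the path of this step take, and in what sequence do its new bonds appear? The reaction as drawn is `c1csc([C:2]#[N+:1][O-:4])c1.C/[CH:9]=[CH:8]/[N+](=O)[O-]>>C[C@@H:9]1[C:2](c2cccs2)=[N:1][O:4][C@H:8]1[N+](=O)[O-]`. As drawn, from left to right, this step is a 1,3-dipolar cycloaddition of a nitrile oxide to an alkene. Partner A is `[O-:4][N+:1]#[C:2]c1cccs1`, which bears N1, C2 and O4, and partner B is `C/[CH:9]=[CH:8]/[N+](=O)[O-]`, which bears C8 and C9. C2 and O4 sit at the two ends of the chain through N1 in partner A, and C2 carries the thiophene ring. C8 and C9 are the two alkene carbons of partner B: C8 carries the nitro group and C9 the methyl group. Two bonds form, C2-C9 and O4-C8, and the product is drawn with a ring of five atoms. C9-C8 drops to a single bond, and C2-N1, drawn triple in partner A, is drawn double in the product. With different groups on the two alkene carbons, do the new bonds grow evenly, and which partner gives electrons?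

Bond orders are Wiberg bond orders in the IAO basis and charges are IAO charges, at B3LYP-D3(BJ)/def2-SVP. What do the forming bonds look like at the transition state? The optimised structure has 2.10 Å for C2-C9 and 2.26 Å for O4-C8 at the transition state. For comparison, the finished ring has C2-C9 at 1.52 Å at the product end of the path and O4-C8 at 1.40 Å. How far has each forming bond come? The bond order of C2-C9 at the transition state, 0.35, is larger than that of O4-C8, 0.23. Measured against the whole path, C2-C9 stands at 36% of its change in bond order at the transition state, and O4-C8 stands at 23% of its change in bond order. Along the path O4-C8 lags behind C2-C9. On average the two forming bonds stand at 30% of their change in bond order at the transition state, and the saddle point is early. As for the number of stages, the path has a single stage.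

Which way does charge move? Partner A has given up 0.04 e of charge at the transition state, and partner B has taken up 0.04 e of charge at the transition state. The frontier orbitals point the same way: the gap from the HOMO of partner A to the LUMO of partner B at B3LYP-D3(BJ)/def2-SVP, 3.9 eV, is smaller than the gap from the HOMO of partner B to the LUMO of partner A at B3LYP-D3(BJ)/def2-SVP, 6.2 eV.

How high is the climb, and where does it end? The level is ωB97M-V/def2-TZVP//B3LYP-D3(BJ)/def2-SVP in the gas phase, the energies are given in electronic energy with zero-point energy and a barrier is counted from the separated molecules, unless something else is named. The calculation gives a barrier that comes to 13.4 kcal/mol above the separated molecules, in electronic energy with zero-point energy at ωB97M-V/def2-TZVP//B3LYP-D3(BJ)/def2-SVP in the gas phase. The computed profile closes with a reaction energy of -45.3 kcal/mol between the separate, relaxed molecules of the two sides, in electronic energy with zero-point energy at ωB97M-V/def2-TZVP//B3LYP-D3(BJ)/def2-SVP in the gas phase.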